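When `C=CC(=C)C1CC1` meets `C=C(Br)C=O`, in which ways can the two join, and how high is the barrier on each way?

Let us begin with the structures as drawn. In `C1CC1[C:3]([CH:1]=[CH2:4])=[CH2:8]` the cyclopropyl group sits on C3. C3 is bonded to the methylene end C8 and to C1, and C1 carries the other methylene end, C4. In `O=C[C:6](Br)=[CH2:5]` the bromine and the aldehyde group both sit on C6, while C5 is a plain methylene end.

The carbons that join are C4 and C8 on one side, C5 and C6 on the other, and two new bonds must form between them. There are two ways of pairing them. In the meta connectivity C4-C5 forms and C8-C6 forms, as in `C1CC1[C:3]([CH:1]=[CH2:4])=[CH2:8].O=C[C:6](Br)=[CH2:5]>>O=C[C@:6]1(Br)[CH2:8][C:3](C2CC2)=[CH:1][CH2:4][CH2:5]1`, and the product is `O=C[C@@:6]1(Br)[CH2:5][CH2:4][CH:1]=[C:3](C2CC2)[CH2:8]1`. In the para connectivity C4-C6 forms and C8-C5 forms, as in `C1CC1[C:3]([CH:1]=[CH2:4])=[CH2:8].O=C[C:6](Br)=[CH2:5]>>O=C[C@:6]1(Br)[CH2:4][CH:1]=[C:3](C2CC2)[CH2:8][CH2:5]1`. There the exo path leads to `O=C[C@:6]1(Br)[CH2:4][CH:1]=[C:3](C2CC2)[CH2:8][CH2:5]1` and the endo path to `O=C[C@@:6]1(Br)[CH2:4][CH:1]=[C:3](C2CC2)[CH2:8][CH2:5]1`. These are mirror images, and the hand drawn is arbitrary, since each path gives both. In both connectivities C1-C3 rises to a double bond, while C4-C1, C3-C8 and C5-C6 each drop to a single bond. Each connectivity comes as exo and as endo, which gives four paths: exo meta, exo para, endo para and endo meta. On all four the reacting atoms form a ring of six atoms at the transition state, with the aldehyde carbonyl group s-cis to the reacting C5-C6 double bond.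

What would one look for in these structures beforehand? The forecaster reasoned that the cyclopropyl group on C3 would act as a donor and build electron density at C4, but was probably mistaken about the end, since a donor on C3 builds density mainly at C8. From that premise it reasoned that C4 should pair with the electrophilic end C5, and that C8 should pair with C6. On the same premise, the forecaster judged that the meta connectivity would be electronically matched and that the para connectivity would suffer a mismatch. The forecaster thought that the aldehyde group on C6 would gain from being endo in each connectivity. The forecaster expected that the barriers would rise from endo meta through exo meta and endo para to exo para.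

Barriers are counted from the separated molecules; unless something else is named they are given in electronic energy, in the gas phase, at ωB97M-V/def2-TZVP//B3LYP-D3(BJ)/def2-SVP.

Now the four barriers. The blind forecast that the barriers would rise in the order the endo meta path, the exo meta path, the endo para path and the exo para path does not hold: in rising order of the barrier in electronic energy above the separated molecules at ωB97M-V/def2-TZVP//B3LYP-D3(BJ)/def2-SVP in the gas phase: the endo para path, 12.2 kcal/mol; the exo para path, 14.2 kcal/mol, and the endo meta path, 14.7 kcal/mol, about the same; the exo meta path, 16.0 kcal/mol.

Take the two para paths side by side. The endo para path is favoured over the exo para path, of the paths computed. The barrier in electronic energy above the separated molecules at ωB97M-V/def2-TZVP//B3LYP-D3(BJ)/def2-SVP in the gas phase of the exo para path lies 2.0 kcal/mol above that of the endo para path.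

Turning to the meta pair, the barrier in electronic energy above the separated molecules at ωB97M-V/def2-TZVP//B3LYP-D3(BJ)/def2-SVP in the gas phase of the endo meta path lies 2.5 kcal/mol above that of the endo para path. The barrier in electronic energy above the separated molecules at ωB97M-V/def2-TZVP//B3LYP-D3(BJ)/def2-SVP in the gas phase of the exo meta path lies 3.8 kcal/mol above that of the endo para path. The whole series spans a range of 3.8 kcal/mol between the lowest and the highest value of the barrier in electronic energy above the separated molecules at ωB97M-V/def2-TZVP//B3LYP-D3(BJ)/def2-SVP in the gas phase in the series.

What do the transition states themselves look like? By bond order is meant the Wiberg bond order in the IAO basis, by charge the IAO charge, at B3LYP-D3(BJ)/def2-SVP. Start with the meta pair: the two forming bonds have made 33% of their change in bond order on average at the transition state of the exo meta path, and the two forming bonds have made 32% of their change in bond order on average at the transition state of the endo meta path. The para pair comes next: the two forming bonds have made 32% of their change in bond order on average at the transition state of the exo para path, and the two forming bonds have made 30% of their change in bond order on average at the transition state of the endo para path. The transition state is early in all four paths.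

Which of the two forming bonds has come further on each path? At the transition state of the endo meta path, C4-C5 is further along than C8-C6, and at the transition state of the exo meta path, C8-C6 is less advanced than C4-C5. On the para side, C8-C5 is further along than C4-C6 at the transition state of the endo para path, and C8-C5 is further along than C4-C6 at the transition state of the exo para path. The synchronicity puts all four paths on one scale. In rising order of the synchronicity at the transition state: the endo para path, 0.44, and the exo para path, 0.46, about the same; the endo meta path, 0.56, and the exo meta path, 0.59, about the same.

Now the products, each with its new ring of six carbons. In rising order of the reaction energy in electronic energy between the separate, relaxed molecules of the two sides at ωB97M-V/def2-TZVP//B3LYP-D3(BJ)/def2-SVP in the gas phase: the endo para path, -50.2 kcal/mol, and the exo meta path, -50.2 kcal/mol, and the exo para path, -50.2 kcal/mol, and the endo meta path, -50.1 kcal/mol, about the same.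

One more set of heights remains for the same four paths. These are a 3.3 kcal/mol barrier in electronic energy above the separated molecules at B3LYP-D3(BJ)/def2-SVP in the gas phase on the endo para path and a 5.7 kcal/mol barrier in electronic energy above the separated molecules at B3LYP-D3(BJ)/def2-SVP in the gas phase on the exo para path. The meta pair comes to a 6.7 kcal/mol barrier in electronic energy above the separated molecules at B3LYP-D3(BJ)/def2-SVP in the gas phase on the endo meta path and an 8.0 kcal/mol barrier in electronic energy above the separated molecules at B3LYP-D3(BJ)/def2-SVP in the gas phase on the exo meta path.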